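`CC(=O)[N-:4]/[N+:5](C)=[N:6]/C.CO/[CH:7]=[CH:3]/C>>CO[C@H:7]1[N:6](C)[N:5](C)[N:4](C(C)=O)[C@@H:3]1C`

`CC(=O)[N-:4]/[N+:5](C)=[N:6]/C.C/[CH:3]=[CH:7]/CC#N>>CC(=O)[N:4]1[N:5](C)[N:6](C)[C@H:7](CC#N)[C@H:3]1C`

Taken from left to right as drawn, the one reaction is a 1,3-dipolar cycloaddition of an azimine to an alkene and so is the other.

The two reactions differ at one place: C7 carries a methoxy group in the methoxy member and a cyanomethyl group in the cyanomethyl member. In the methoxy member an oxygen is the atom bonded to C7. In the cyanomethyl member a methylene carbon is bonded to C7, and the cyano group is bonded to that carbon, one atom away from C7. Each group sits directly on C7 on both sides of the arrow, and C7 is an atom whose bonds change. The left-hand side of each reaction is two separate molecules. One is the same azimine in both members: a chain of N4, N5 and N6, with an acetyl group and a formal negative charge on N4, and a formal positive charge on N5. The other is the alkene, with C3 double-bonded to C7 and a methyl group on C3. The right-hand side is one molecule, a five-membered ring of C3, C7, N6, N5 and N4. Two bonds are new in it: N6-C7 and N4-C3. N6-N5 drops to a single bond, and C7-C3 drops to a single bond. The formal charges on N4 and N5 are gone.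

Neither the level nor the medium changes: each number is a reaction energy at B3LYP-D3(BJ)/def2-SVP in the gas phase; structures are not part of the comparison: reactants and products are those of B3LYP-D3(BJ)/def2-SVP, and so are the harmonic frequencies; which member has the lower, that is the more negative, reaction energy is said only for differences above 1.0 kcal/mol; right-hand side less left-hand side, taken between the separate, relaxed molecules of the two sides: that is either member's reaction energy; in the free energies the temperature is 298.15 K and each molecule is an ideal gas at 1 atm; both reactions join two molecules into one; the entropy lost with the free motion of two molecules enters only the free energy, with a plus sign.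

In electronic energy, -44.8 kcal/mol is computed as the reaction energy of the methoxy member, -48.0 kcal/mol as that of the cyanomethyl member; the two differ by 3.2 kcal/mol, with the cyanomethyl member the lower.

The methoxy member has a reaction energy of -25.9 kcal/mol in free energy, the cyanomethyl member one of -28.2 kcal/mol; the difference comes to 2.3 kcal/mol, and the lower value belongs to the cyanomethyl member.

Run the cyanomethyl member's reaction forwards and the methoxy member's backwards, on paper: the energy of that exchange is the cyanomethyl member's reaction energy less the methoxy member's.

Between electronic energy and free energy the shifts in reaction energy are +18.9 kcal/mol for the methoxy member, +19.8 kcal/mol for the cyanomethyl member; that takes the difference from -3.2 kcal/mol to -2.3 kcal/mol: a change of 0.9 kcal/mol.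

The count for this class covers 289 pairs built from 214 reactions: one reaction energy shifts by 19.2 kcal/mol and a pair's difference by 0.6 kcal/mol (median sizes); in eight pairs out of ten the difference changes by 1.0 kcal/mol at most; a lower member can be named in electronic energy in 224 pairs: in free energy the same member is lower in 208, the other in none, and the call is too close in 16; that count includes this pair.

In the case of one more pair from this class, the difference in free energy can be put equal to the one in electronic energy, a rule that is off by 1.0 kcal/mol or less eight times out of ten; in 208 of the 224 ranked pairs the lower member stays the same; for a single reaction energy the median shift is 19.2 kcal/mol, two times the difference's 0.6 kcal/mol or more; the accuracy of the harmonic treatment is not what these counts test.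

Carried over unchanged, this pair's difference would be off by 0.9 kcal/mol, within the 1.0 kcal/mol allowed; the cyanomethyl member stays the lower member, in electronic energy and in free energy.

How often such an estimate holds was counted on some computed cases of the class; for further cases it may hold less often.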